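Start with the groups: in `c1ccc([N-:1][N+:5]#[CH:3])cc1.CO[C:4]#[CH:2]>>CO[c:4]1[n:1](-c2ccccc2)[n:5][cH:3][cH:2]1`, a phenyl ring sits on N1, a methoxy group sits on C4, and C3 and C2 each carry one hydrogen. As drawn, from left to right, this step is a 1,3-dipolar cycloaddition of a nitrile imine to an alkyne. The nitrile imine is a chain of three atoms: C3 is tied to N5 by a triple bond, and N5 is joined to N1 by a single bond. N5 carries the formal plus charge and N1 the formal minus charge, and the phenyl ring hangs on that negative nitrogen. The alkyne has C2 as its open end, while C4 is bonded to the oxygen of the methoxy group, so that oxygen stands directly on a reacting carbon. Two new bonds form: C3-C2 joins the two hydrogen-bearing carbons, and N1-C4 joins the nitrogen with the phenyl ring to the carbon with the methoxy group. The product is a neutral five-membered ring of N1, N5, C3, C2 and C4, and its two groups stand on neighbouring ring atoms. The triple bonds C3-N5 and C2-C4 of the drawing appear in that product as ring bonds. The barriers told here are electronic energies, all at B3LYP-D3(BJ)/def2-SVP; every structure stays as optimised in the gas phase; a solvent model changes the energy alone; each barrier stands above the separated molecules. The barrier of this step is 5.2 kcal/mol in the gas phase, 6.1 kcal/mol in a conductor-like polarizable continuum model of toluene; the shift with the change of medium is +0.9 kcal/mol. Across the 341 steps counted in this class, eight of ten shifts lie from +0.8 kcal/mol to +1.7 kcal/mol, around a median of +1.2 kcal/mol; this step belongs to those counted and lies within that span. Where a further step of this class comes in, the barrier in the gas phase plus 1.2 kcal/mol serves as the estimate of the one in the conductor-like model of toluene; the margin that goes with the estimate is 0.5 kcal/mol, the farthest that the span runs from its median; no error of a continuum model is in that margin, only the spread of the shift. Taking this step as the case, 5.2 kcal/mol plus 1.2 kcal/mol is 6.4 kcal/mol; the barrier computed in the conductor-like model of toluene is 6.1 kcal/mol; the two lie 0.3 kcal/mol apart, inside the margin; had nothing been added, 0.9 kcal/mol would lie between the two.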